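What could the forecaster see, and what could it not? The forecaster could see the structures and the list of bonds that change. It could see no number of the calculation. The reaction as drawn is `NC(=O)[CH2:7][CH2:1][CH2:3][OH:5]>>[O:5]=[CH2:3].[H][H].NC(=O)[CH:7]=[CH2:1]`. In the reactant, C7 carries H7 and the amide group, C7 is joined to C1, C1 to C3, C3 to O5, and O5 to H5. H7-H5 forms, while C7-H7, C1-C3 and O5-H5 break. C7-C1 and C3-O5 each rise to a double bond. At the transition state the reacting atoms form a ring of six atoms.

The forecaster reasoned that making a bond between two hydrogens inside this cyclic array would be costly. It argued that the two hydrogens would have to approach each other across an awkward geometry. The forecaster expected the amide group to give some help, and it expected the new carbon-oxygen double bond to give some drive. The forecaster judged that the cost would outweigh the help, and it guessed a figure for the barrier. It expected C1-C3 to be stretched past a single bond and C7-H7 to be elongated with H7 moving toward H5, and it guessed a length for each. The forecaster concluded that this arrangement would lie roughly midway between reactant and fragments, so the transition state should be central.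

What has to be fixed before any height can be judged? One convention does that: energies are given in electronic energy at B3LYP-D3(BJ)/def2-SVP in the gas phase, unless something else is named, and a barrier is counted from the minimum at the reactant end of the path. How high does the saddle point stand? One figure for the climb is a 90.7 kcal/mol barrier in electronic energy above the minimum at the reactant end of the path at ωB97M-V/def2-TZVP//B3LYP-D3(BJ)/def2-SVP in the gas phase. A second figure is a 90.4 kcal/mol barrier in electronic energy above the minimum at the reactant end of the path at M06-2X/def2-TZVP//B3LYP-D3(BJ)/def2-SVP in the gas phase. A third is an 81.8 kcal/mol barrier in electronic energy above the minimum at the reactant end of the path at B3LYP-D3(BJ)/def2-SVP in the gas phase. The blind forecast of 76.0 kcal/mol for the barrier in electronic energy above the minimum at the reactant end of the path at B3LYP-D3(BJ)/def2-SVP in the gas phase was 5.8 kcal/mol too low.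

What does the step cost from end to end? Here the calculation has a reaction energy in electronic energy between the minima at the two ends of the path at B3LYP-D3(BJ)/def2-SVP in the gas phase that comes to 49.4 kcal/mol. Does the path stop anywhere on the way? The path runs in one stage. What kind of point is the top? The optimised structure has a single imaginary frequency of 1037i cm-1. Which bonds carry that motion? C7-H7 makes up 41% of the stretching of the four forming and breaking bonds in the imaginary mode, and O5-H5 makes up 38% of the stretching of the four forming and breaking bonds in the imaginary mode. In the remaining pair, H7-H5 makes up 17% of the stretching of the four forming and breaking bonds in the imaginary mode, and C1-C3 makes up 4% of the stretching of the four forming and breaking bonds in the imaginary mode.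

How long is the bond that gives up H7? The structures along the path show a C7-H7 distance of 1.11 Å at the reactant end of the path and then a C7-H7 distance of 1.66 Å at the transition state. The forecast of 1.45 Å for C7-H7 was 0.21 Å too short. The skeleton bond needs the same check, and there the structures show a C1-C3 distance of 1.53 Å at the reactant end of the path and then a C1-C3 distance of 2.17 Å at the transition state. The forecast of 2.15 Å for C1-C3 was 0.02 Å too short, which counts as a hit. The hydroxyl bond shows an O5-H5 distance of 0.97 Å at the reactant end of the path and then an O5-H5 distance of 1.42 Å at the transition state. For the new bond, the path has an H7-H5 distance of 0.88 Å and then an H7-H5 distance of 0.76 Å at the product end of the path.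

What second measure is there for the look of the transition state? Bond orders are Wiberg bond orders in the IAO basis and charges are IAO charges. For the three bonds that break, the transition state has a bond order of 0.26 for C7-H7 at the transition state, a bond order of 0.39 for C1-C3 and a bond order of 0.28 for O5-H5. The other three changing bonds stand at a bond order of 0.60 for H7-H5, a bond order of 1.51 for C7-C1 and a bond order of 1.53 for C3-O5.

What happens to the charge on the two hydrogens that meet? H7 goes from 0.13 e on H7 at the reactant end of the path to -0.04 e on H7 at the transition state. H5 goes from 0.34 e on H5 at the reactant end of the path to 0.13 e on H5 at the transition state.

How far has each bond come on the scale of its own change? C7-H7 has covered 72% of the way to its product bond order, and O5-H5 has covered 68% of the way to its product bond order. For the other pair, C1-C3 has covered 61% of the way to its product bond order, and H7-H5 has covered 60% of the way to its product bond order. Over all four, on average the four forming and breaking bonds stand at 65% of their change in bond order. The blind forecast that the transition state would be central does not hold: this is a late transition state.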